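Look first at what is drawn: `C/[N:4]=[CH:2]/[O:5][c:8]1ccc(C2CC2)cn1>>C[N:4]([CH:2]=[O:5])[c:8]1ccc(C2CC2)cn1`. On the left, N4 carries a methyl group and stands double-bonded to C2. C2 carries one hydrogen and a single bond to O5. O5 is joined to C8, a carbon of a six-membered ring. The ring nitrogen sits directly beside C8, and a cyclopropyl group sits on the ring carbon opposite C8. On the right, N4 carries the methyl group, C2 and C8, while C2 is double-bonded to O5. So C8-N4 forms, C8-O5 breaks, C2-N4 drops to a single bond and O5-C2 rises to a double bond.

The step drawn here, read from left to right, is a Chapman rearrangement.

The forecaster reasoned that N4 would attack C8 as a neutral nucleophile. It judged that the small cyclic arrangement of N4, C2, O5 and C8 should cost energy, and that the ring nitrogen beside C8 should help by taking up negative charge. It argued that addition should come before cleavage, so C8-N4 would form ahead of any real lengthening of C8-O5. It expected the transition state near the middle of the path, and it expected a path in two stages.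

Now to the calculation. For the energies along the path, the setting, unless another is named: electronic energy, B3LYP-D3(BJ)/def2-SVP, the gas phase, with a barrier measured from the minimum at the reactant end of the path. For the bonds, bond orders are Wiberg bond orders in the IAO basis.

Where do C8, N4 and O5 stand near the start of the stretch? The point at 4% of the stretch of the path in which the bonds change has an electronic energy at B3LYP-D3(BJ)/def2-SVP in the gas phase of 20.8 kcal/mol above the minimum at the reactant end of the path, with 2.21 Å for C8-N4 (bond order 0.07), 1.44 Å for C8-O5 (0.89).

Where does the transition state lie? The transition state comes at 36% of the stretch of the path in which the bonds change.

And what do C8-N4 and C8-O5 show there? The point at 36% of the stretch of the path in which the bonds change has an electronic energy at B3LYP-D3(BJ)/def2-SVP in the gas phase of 40.1 kcal/mol above the minimum at the reactant end of the path, with 1.87 Å for C8-N4 (bond order 0.47), 1.75 Å for C8-O5 (0.51).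

Still, at 36% of that stretch the path is not yet at its end: the energy there lies 65.0 kcal/mol above the minimum at the product end of the path. The step has a -24.9 kcal/mol reaction energy at B3LYP-D3(BJ)/def2-SVP in the gas phase, in electronic energy, between the minima at the two ends of the path.

How high is the climb to that transition state? The calculation gives a 41.9 kcal/mol barrier at ωB97M-V/def2-TZVP//B3LYP-D3(BJ)/def2-SVP in the gas phase, in electronic energy, above the minimum at the reactant end of the path. Beside it stands a 40.1 kcal/mol barrier at B3LYP-D3(BJ)/def2-SVP in the gas phase, in electronic energy, above the minimum at the reactant end of the path. The blind forecast of 32.0 kcal/mol for the barrier in electronic energy above the minimum at the reactant end of the path at B3LYP-D3(BJ)/def2-SVP in the gas phase was 8.1 kcal/mol too low.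

Is either bond ahead at that transition state? At the transition state, C8-O5 and C8-N4 are about equally far along.

And over the stretch as a whole, how do C8-N4 and C8-O5 compare? C8-N4 has made half of its change by 40% of the stretch of the path in which the bonds change, and C8-O5 has made half of its change by 38% of that stretch.

Do those two bonds fall into a sequence? The blind forecast that C8-N4 would change before C8-O5 along the path stays open: the calculation does not settle it.

How far along are they at the transition state, in bond order? The blind forecast that the transition state would be central holds: at the transition state the two forming and breaking bonds stand, on average, at 45% of their change in bond order; under 40% counts as early and over 60% as late, so it is central; the per cent of the stretch measures something else, the place on the way.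

And how many stages does the path have? The blind forecast that the path would run in two stages does not hold: the path has a single stage.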